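In `F[C:9]([CH:2]=[CH2:7])=[CH2:3].CC/[CH:4]=[N:8]/C>>CC[C@H:4]1[CH2:3][C:9](F)=[CH:2][CH2:7][N:8]1C` the fluorine sits on C9, right next to the methylene end C3, while the other methylene end, C7, carries hydrogens alone. On the partner, C4 bears an ethyl group and a hydrogen, and N8 bears a methyl group.

Which atoms have to join? C3 meets C4 and C7 meets N8, so two bonds form, C3-C4 and C7-N8, and the drawn product holds a six-membered ring. In that ring the ethyl group stands on C4, the methyl group on N8 and the fluorine on C9. C9-C2 rises to a double bond. C3-C9, C2-C7 and C4-N8 each drop to a single bond. The step drawn here, read from left to right, is a hetero-Diels-Alder reaction of a diene with a heterodienophile.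

Where does the saddle point come from? The saddle point and the minima on both sides were optimised at B3LYP-D3(BJ)/def2-SVP. At this saddle point the reacting atoms form a ring of six atoms, and the transition state is endo. The levels M06-2X/def2-TZVP and PBE0-D3(BJ)/def2-TZVP are single points on those geometries.

What happens to the barrier of this one saddle point when the level changes? For the energies that answer this, here the level is B3LYP-D3(BJ)/def2-SVP in the gas phase, energies are told in electronic energy and a barrier is measured from the separated molecules, save where something else is named. In electronic energy in the gas phase, the change from B3LYP-D3(BJ)/def2-SVP to M06-2X/def2-TZVP//B3LYP-D3(BJ)/def2-SVP raises the barrier, counted from the separated molecules, by 4.9 kcal/mol. At the second single-point level, in electronic energy in the gas phase, the change from B3LYP-D3(BJ)/def2-SVP to PBE0-D3(BJ)/def2-TZVP//B3LYP-D3(BJ)/def2-SVP moves the barrier, counted from the separated molecules, by 0.6 kcal/mol: the two values count as about the same.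

How high, then, is the barrier itself? Level after level on the same structures (the saddle point and the minima on both sides, from B3LYP-D3(BJ)/def2-SVP), the barrier in electronic energy above the separated molecules in the gas phase reads 20.1 kcal/mol at B3LYP-D3(BJ)/def2-SVP, 25.0 kcal/mol at M06-2X/def2-TZVP and 20.7 kcal/mol at PBE0-D3(BJ)/def2-TZVP.

What is the energy of the whole step, from the two open-chain partners to the ring? The calculation places a reaction energy of -32.4 kcal/mol in electronic energy between the separate, relaxed molecules of the two sides at B3LYP-D3(BJ)/def2-SVP in the gas phase at the start of this series. Next stands a reaction energy of -31.8 kcal/mol in electronic energy between the separate, relaxed molecules of the two sides at M06-2X/def2-TZVP//B3LYP-D3(BJ)/def2-SVP in the gas phase. The series closes with a reaction energy of -35.5 kcal/mol in electronic energy between the separate, relaxed molecules of the two sides at PBE0-D3(BJ)/def2-TZVP//B3LYP-D3(BJ)/def2-SVP in the gas phase.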